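`CC(=O)[CH:3]=[N+:6]=[N-:9].C[C:7](C1CC1)=[CH2:2]`

C3 of `CC(=O)C=[N+]=[N-]` carries an acetyl group and one hydrogen, C7 of `[CH2:2]=[C:7](C)C1CC1` carries a methyl group and a cyclopropyl ring, and C2, the other alkene carbon, is a plain methylene end. With labels on the reacting atoms, the step is written `CC(=O)[CH:3]=[N+:6]=[N-:9].C[C:7](C1CC1)=[CH2:2]>>CC(=O)[C@H:3]1[N:6]=[N:9][C@:7](C)(C2CC2)[CH2:2]1`. The step drawn here, read from left to right, is a 1,3-dipolar cycloaddition of a diazo compound to an alkene. On the left stand two separate molecules. The diazo compound is a chain of three atoms, C3, N6 and N9, with a formal plus charge on N6 and a formal minus charge on N9, and C3-N6 and N6-N9 are both drawn double. The alkene has its one double bond between C7 and C2. On the right stands one molecule, a five-membered ring of C3, N6, N9, C7 and C2, with one double bond, N6-N9, and no formal charges. Two bonds are new: C3-C2 forms between the carbon with the acetyl group and the methylene end, and N9-C7 forms between the end nitrogen and the carbon with the methyl and cyclopropyl groups. C3-N6 drops to a single bond, and C2-C7 drops to a single bond. C3 and C7 are stereocentres in the product as drawn. The geometries come from B3LYP-D3(BJ)/def2-SVP and stay the same at both levels; the energies are electronic, in the gas phase; by reaction energy is meant the difference between the separate, relaxed molecules of the two sides. This step's reaction energy is -28.9 kcal/mol at B3LYP-D3(BJ)/def2-SVP and -34.5 kcal/mol at ωB97M-V/def2-TZVP; the shift is -5.6 kcal/mol. Over 719 counted steps of this class, the median shift is -5.9 kcal/mol and eight of ten fall between -7.4 kcal/mol and -4.4 kcal/mol; among those counted, this step lies inside that span. For a further step in this class, its reaction energy at B3LYP-D3(BJ)/def2-SVP less 5.9 kcal/mol stands for the one at ωB97M-V/def2-TZVP; 1.5 kcal/mol is the margin, that span's farthest reach from its median; such a margin covers the move from one level to the other and says nothing of the error left at the second. On this step: -28.9 kcal/mol less 5.9 kcal/mol gives -34.8 kcal/mol; the value computed at ωB97M-V/def2-TZVP is -34.5 kcal/mol, 0.3 kcal/mol away, inside the margin.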